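`CC[CH2:3][C:9](=O)[CH:7]=[N+:6]=[N-:1]>>CC[CH2:3][CH:7]=[C:9]=O.[N:6]#[N:1]`

`N#C[CH2:3][C:9](=O)[CH:7]=[N+:6]=[N-:1]>>N#C[CH2:3][CH:7]=[C:9]=O.[N:6]#[N:1]`

The two reactions shown share their class: either one, taken from left to right as drawn, is a Wolff rearrangement.

The single change between the two structures lies in the group on C9: the propyl member carries a propyl group there, the cyanomethyl member a cyanomethyl group. On the left-hand side of each reaction stands one molecule, a diazo ketone in which the carbonyl carbon C9 is bonded to C3 of that group and to C7, and C7 bears the diazo unit of N6 and N1. On the right-hand side stand two molecules: a ketene and dinitrogen, with N6 triple-bonded to N1. In both reactions the right-hand side has a new bond C3-C7, C3-C9 and C7-N6 are gone, and C9-C7 rises to a double bond. The changed group is attached through C3, itself an atom whose bonds change: it sits on C9 on the left and on C7 on the right. The two members differ at the substituent on C3, an ethyl chain in the propyl member and a cyano group in the cyanomethyl member, next to an atom whose bonds change on each side.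

For both members the reaction energy is taken between the separate, relaxed molecules of the two sides, right-hand side less left-hand side; what is compared throughout is the electronic reaction energy at B3LYP-D3(BJ)/def2-SVP; in the solvent model no structure is relaxed again: reactants and products stand as optimised in the gas phase; reaction energies are ranked with their signs, the more negative being the lower, and not ranked at 1.0 kcal/mol or less apart.

In the gas phase, -21.7 kcal/mol is computed as the reaction energy of the propyl member, -20.6 kcal/mol as that of the cyanomethyl member; the propyl member's reaction energy is the lower of the two, by 1.1 kcal/mol.

In a conductor-like polarizable continuum model of acetonitrile the reaction energy of the propyl member is -18.6 kcal/mol and that of the cyanomethyl member -19.6 kcal/mol; with a difference of 1.0 kcal/mol no lower member is named.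

Run the cyanomethyl member's reaction forwards and the propyl member's backwards, on paper: the energy of that exchange is the cyanomethyl member's reaction energy less the propyl member's.

The step from the gas phase to the conductor-like model of acetonitrile changes the reaction energy of the propyl member by +3.1 kcal/mol and that of the cyanomethyl member by +1.0 kcal/mol; the difference was +1.1 kcal/mol and becomes -1.0 kcal/mol: a change of 2.1 kcal/mol.

The count for this class covers 135 pairs built from 108 reactions: this change of medium shifts a reaction energy by 2.5 kcal/mol and the difference within a pair by 0.6 kcal/mol, median sizes; in eight pairs out of ten the difference changes by at most 1.0 kcal/mol; 63 pairs can be ranked in the gas phase, and in the conductor-like model of acetonitrile the ranking is unchanged in 50, reversed in none and lost, as too close, in 13; this pair is part of that count.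

For one more pair from the class, the difference in the gas phase is kept as the estimate in the conductor-like model of acetonitrile, with 1.0 kcal/mol either way covering eight cases out of ten; in 50 of the 63 ranked pairs the lower member stays the same; the 0.6 kcal/mol of a difference compares with 2.5 kcal/mol for a reaction energy on its own: at least double; the 1.0 kcal/mol reflects how the differences scatter, not how accurate the continuum model is.

The rule, applied to this pair, misses by 2.1 kcal/mol, outside the 1.0 kcal/mol allowed; in the gas phase the lower reaction energy belongs to the propyl member; in the conductor-like model of acetonitrile the call is too close.

How often such an estimate holds was counted on some computed cases of the class; for further cases it may hold less often.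

The gas-phase reaction energies are better taken from ωB97M-V/def2-TZVP, which on the same geometries gives -32.6 kcal/mol for the propyl member and -31.8 kcal/mol for the cyanomethyl member.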